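Look at the groups that sit on and next to the reacting atoms in `C/[N:1]=[CH:3]/[CH:7]=[C:2](/c1cccc(F)c1)[O:4][C:5](C)=O>>C[N:1](/[CH:3]=[CH:7]\[C:2](c1cccc(F)c1)=[O:4])[C:5](C)=O`. The step drawn here, read from left to right, is a 1,5-shift of an acyl group from oxygen to nitrogen.

What do you see at the nitrogen end of the reactant? N1 carries a methyl group and is joined by a double bond to C3, and C3 carries one hydrogen: that end is an imine. What is the other neighbour of C3? It is C7, which bears one hydrogen and is joined by a double bond to C2. What sits on C2? Besides C7 there are two groups: a phenyl ring with a fluorine meta to C2, and O4. O4 is bonded to C5, the carbonyl carbon of an acetyl group, and C5 carries a methyl group and its own carbonyl oxygen. You are looking at an enol acetate with an imine at the far end of its carbon chain. Count the atoms between the two ends: from N1 to O4 you pass C3, C7 and C2, three carbons.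

Now, which bonds change? N1-C5 forms and O4-C5 breaks, and the acetyl group stays whole, with its methyl group and carbonyl oxygen on C5. Along the chain, C3-C7 rises to a double bond, C2-O4 rises to a double bond, N1-C3 drops to a single bond, and C7-C2 drops to a single bond. What is new in the product? N1 now bears the methyl group, the acetyl group and C3, which makes it an amide nitrogen, and O4 is the oxygen of a ketone at C2, the carbon that carries the fluorophenyl ring.

Gas phase, electronic energies, barriers from the reactant at its lowest located minimum; the geometries come from B3LYP-D3(BJ)/def2-SVP. This step's barrier reads 7.5 kcal/mol at B3LYP-D3(BJ)/def2-SVP and 9.9 kcal/mol at B3LYP-D3(BJ)/def2-TZVP, a move by +2.4 kcal/mol. In its class, 64 steps computed alike, the same change comes to +1.7 kcal/mol in the median and to between +0.7 kcal/mol and +2.5 kcal/mol in eight of ten: this step lies inside that span. A next step of this class computed alike: its barrier at B3LYP-D3(BJ)/def2-SVP plus the class's median, give or take 1.0 kcal/mol, is what to expect at B3LYP-D3(BJ)/def2-TZVP: it held in eight of ten or more of these steps. Tried on this step: 9.2 kcal/mol expected, 9.9 kcal/mol found at B3LYP-D3(BJ)/def2-TZVP: off by 0.7 kcal/mol, inside the allowance.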